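`CC(C)O[CH2:8][CH2:4][O:9][C:1](C)=[O:2]`

Notes to self, groups at the reacting atoms: C8 bears an isopropoxy oxygen and H8, while C4 next to it bears the ester oxygen O9. O9 is bonded to the acetyl carbon C1, which also holds the carbonyl oxygen O2 and a methyl group. The step as drawn: `CC(C)O[CH2:8][CH2:4][O:9][C:1](C)=[O:2]>>C[C:1]([OH:2])=[O:9].CC(C)O[CH:8]=[CH2:4]`. The step drawn here, read from left to right, is an ester pyrolysis (syn elimination of an acid from a carboxylic or carbonic ester). Left side, one molecule: `C[C:1](=[O:2])[O:9][CH2:4][CH2:8]OC(C)C`, an acetate ester whose alcohol part is the two-carbon chain C4 and C8, capped by the isopropoxy oxygen. Right side, two molecules: acetic acid, `C[C:1](=[O:9])[OH:2]`, and isopropyl vinyl ether, `[CH2:4]=[CH:8]OC(C)C`. H8 passes from C8 to O2, so the H8-O2 bond is new on the product side and the H8-C8 bond is gone. The C4-O9 bond breaks as well, and the chain parts from the acetate unit. C8-C4 rises to a double bond, which is the vinyl group of the ether, with the isopropoxy oxygen on C8. O9-C1 rises to a double bond and C1-O2 drops to a single bond. O2 is the hydroxyl oxygen of the acid and O9 its carbonyl oxygen. C8 holds two hydrogens on the left, H8 among them, and one on the right.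

Electronic energies in the gas phase are used throughout; the geometries come from B3LYP-D3(BJ)/def2-SVP and stay the same at both levels; each reaction energy is taken between the separate, relaxed molecules of the two sides. For this step the calculation gives a reaction energy of 15.7 kcal/mol at B3LYP-D3(BJ)/def2-SVP and of 12.6 kcal/mol at ωB97M-V/def2-TZVP; the shift is -3.1 kcal/mol. In this class, with 220 steps counted, the shift has a median of -2.0 kcal/mol, eight of ten from -3.3 kcal/mol to -0.9 kcal/mol; this step is among those counted and lies inside that span. With a further step of this class in hand, the estimate of the reaction energy at ωB97M-V/def2-TZVP is the value at B3LYP-D3(BJ)/def2-SVP less 2.0 kcal/mol, with a margin of 1.3 kcal/mol (how far that span reaches from its median); it is the shift's spread that the margin measures: how near either level comes to the true value is another matter. Applied to this step, the rule turns 15.7 kcal/mol into 13.7 kcal/mol (less 2.0 kcal/mol); the calculation at ωB97M-V/def2-TZVP has 12.6 kcal/mol, a gap of 1.1 kcal/mol, inside the margin.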